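`C/C(O)=[C:9](/O)[CH:2](N)[C-:8]=[NH2+:1]`

Question: for the shift of C9 from C2 to C8 in `C/C(O)=[C:9](/O)[CH:2](N)[C-:8]=[NH2+:1]`, how does the barrier move when the geometries are kept and the level of theory is changed?

The bonds change within a ring of three atoms at the saddle point, made up of C9, C2 and C8. The whole step reads `C/C(O)=[C:9](/O)[CH:2](N)[C-:8]=[NH2+:1]>>C/C(O)=[C:9](O)\[C:8]([NH2:1])=[CH:2]/N`. In the reactant `C/C(O)=[C:9](/O)[CH:2](N)[C-:8]=[NH2+:1]`, C2 is a saturated carbon that carries an amino group, a hydrogen, the enediol carbon C9 and the carbon C8. C8 is drawn with a negative formal charge and a double bond to N1, which bears the positive formal charge. In the product `C/C(O)=[C:9](O)\[C:8]([NH2:1])=[CH:2]/N`, C9 is attached to C8, and both formal charges are gone. Reading the two drawings side by side gives four changes. C9-C8 forms. C9-C2 breaks. C8-N1 drops to a single bond, leaving N1 as a plain amino group. C8-C2 rises to a double bond. The enediol unit with its methyl group and two hydroxyl groups travels as one substituent and keeps its own double bond on both sides of the arrow.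

The saddle point and the two minima that it joins were optimised at B3LYP-D3(BJ)/def2-SVP in the gas phase. Every other level enters as a single point on those structures. Two things are open. How does the barrier respond when the dispersion term is left out and the basis set stays? How does it respond on going to each of the two levels with the other basis set?

One convention comes before any energy: unless something else is named, an energy here is an electronic energy at B3LYP-D3(BJ)/def2-SVP in the gas phase, and a barrier is counted from the minimum at the reactant end of the path.

The shifts come next, each counted from the level of the geometries. For the level that keeps the basis set, the calculation finds that, in electronic energy in the gas phase, the change from B3LYP-D3(BJ)/def2-SVP to B3LYP/def2-SVP//B3LYP-D3(BJ)/def2-SVP moves the barrier, counted from the minimum at the reactant end of the path, by 0.8 kcal/mol, which counts as about the same. For the next level in the series, the calculation finds that, in electronic energy in the gas phase, the change from B3LYP-D3(BJ)/def2-SVP to M06-2X/def2-TZVP//B3LYP-D3(BJ)/def2-SVP raises the barrier, counted from the minimum at the reactant end of the path, by 2.5 kcal/mol. For the remaining level, the calculation finds that, in electronic energy in the gas phase, the change from B3LYP-D3(BJ)/def2-SVP to ωB97M-V/def2-TZVP//B3LYP-D3(BJ)/def2-SVP raises the barrier, counted from the minimum at the reactant end of the path, by 5.2 kcal/mol.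

How high, then, is the barrier itself at each of the four levels? The calculation gives the answer in the same order of levels: with the saddle point and the minima on both sides kept as optimised at B3LYP-D3(BJ)/def2-SVP, the barrier in electronic energy above the minimum at the reactant end of the path in the gas phase comes to 16.6 kcal/mol at B3LYP-D3(BJ)/def2-SVP, 17.3 kcal/mol at B3LYP/def2-SVP, 19.1 kcal/mol at M06-2X/def2-TZVP and 21.8 kcal/mol at ωB97M-V/def2-TZVP.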